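The one bond to be made in `COC(=O)[C:5]([C:1](C(F)(F)F)=[CH2:2])=[N+:7]=[N-:9]>>COC(=O)[C:5]1=[C:1](C(F)(F)F)[CH2:2][N:9]=[N:7]1` is C2-N9, between the two ends of the open chain; the other drawn changes are changes of bond order. The step drawn here, read from left to right, is a 1,5-electrocyclisation of a vinyldiazo compound to a 3H-pyrazole. The reactant `[CH2:2]=[C:1]([C:5](=[N+:7]=[N-:9])C(=O)OC)C(F)(F)F` carries its five reacting atoms in the chain C2, C1, C5, N7, N9. C2 is a methylene end, double-bonded to C1. C1 bears the trifluoromethyl group and is joined by a single bond to C5, which bears the methyl ester group and the diazo unit. In that unit N7 carries a formal positive charge and the terminal N9 a formal negative charge. As the chain closes, C2-C1 and C5-N7 drop to single bonds and C1-C5 rises to a double bond. The product `COC(=O)[C:5]1=[C:1](C(F)(F)F)[CH2:2][N:9]=[N:7]1` is an uncharged five-membered ring of C5, C1, C2, N9 and N7, in which C2 is a ring methylene bonded to N9, and the ring double bond between C1 and C5 carries the trifluoromethyl group on C1 and the ester group on C5. Barriers from the reactant at its lowest located minimum, in electronic energy, in the gas phase, on geometries optimised at B3LYP-D3(BJ)/def2-SVP. This step's barrier is 34.1 kcal/mol at B3LYP-D3(BJ)/def2-SVP and 34.3 kcal/mol at ωB97M-V/def2-TZVP: it moves by +0.2 kcal/mol. In its class 99 steps are computed alike, median move +0.7 kcal/mol; between -0.3 kcal/mol and +1.2 kcal/mol fall eight of ten moves: this step lies inside that span. The class moves by +0.7 kcal/mol in the median, by less than its allowance; on a single step the median may help or not; for a next step computed alike, put the ωB97M-V/def2-TZVP barrier at the B3LYP-D3(BJ)/def2-SVP barrier plus the class's median, allowance 1.0 kcal/mol: it held in eight of ten or more of these steps. Before anything is added, this step's two barriers stand 0.2 kcal/mol apart; once the median is added the distance is 0.5 kcal/mol (the sum: 34.8 kcal/mol): within the allowance; on this step the median added makes the miss larger, not smaller. This step is itself among the 99 steps counted.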